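`O=c1o[cH:5][cH:4][cH:2][cH:7]1.c1csc([CH:6]=[CH2:1])c1>>O=C1O[C@@H:5]2[CH:4]=[CH:2][C@H:7]1[C@@H:6](c1cccs1)[CH2:1]2`

`O=c1o[cH:5][cH:4][cH:2][cH:7]1.Cc1ccc([CH:6]=[CH2:1])cc1>>Cc1ccc([C@H:6]2[C@@H:7]3C(=O)O[C@@H:5]([CH:4]=[CH:2]3)[CH2:1]2)cc1`

Read from left to right, both reactions drawn here are of one class: each is a Diels-Alder reaction of a 2-pyrone with an alkene.

The two reactions differ in one group, the substituent on C6 of the alkene: a thiophene ring joined through the carbon next to its sulfur in the 2-thienyl member, and a benzene ring with a methyl group opposite the point of attachment in the 4-methylphenyl member. The other reactant is the same molecule in both members: a ring with an oxygen atom in it and a carbonyl group on the ring carbon next to that oxygen. Its diene runs C7, C2, C4, C5, with C5 bonded to the ring oxygen and C7 to the carbonyl carbon. In the alkene, C6 carries the changed group and C1 is the methylene end. In both reactions two bonds form, C7-C6 and C5-C1, and no bond breaks. C7-C2, C4-C5 and C6-C1 each drop to a single bond, and C2-C4 rises to a double bond. The changed group therefore stands directly on an atom that gains a bond, and next to C1, which gains the other. Each product is a bridged bicycle in which C5 and C7 are linked by three two-atom bridges: the ring oxygen with the carbonyl carbon, C4 with C2, and C1 with C6, where the 2-thienyl or 4-methylphenyl group stays.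

A gap is called only where it is larger than 1.0 kcal/mol; every barrier below is an electronic energy in the gas phase; for either member a barrier is the height above the separated molecules; each structure is the one optimised at B3LYP-D3(BJ)/def2-SVP, whatever the level of its energy. The 2-thienyl member comes to a barrier of 13.1 kcal/mol at B3LYP-D3(BJ)/def2-SVP, the 4-methylphenyl member to one of 13.3 kcal/mol; with 0.2 kcal/mol between the two, the barriers are too close to call. At ωB97M-V/def2-TZVP the calculation gives 19.2 kcal/mol for the 2-thienyl member and 18.0 kcal/mol for the 4-methylphenyl member: the two lie 1.2 kcal/mol apart, and the 4-methylphenyl member has the lower barrier. The barriers move by +6.1 kcal/mol for the 2-thienyl member and by +4.7 kcal/mol for the 4-methylphenyl member between B3LYP-D3(BJ)/def2-SVP and ωB97M-V/def2-TZVP; the 4-methylphenyl member's barrier less the 2-thienyl member's makes a gap of +0.2 kcal/mol before the change and of -1.2 kcal/mol after, a move of 1.4 kcal/mol. Taking the counted pairs of the class together, 178 pairs of 125 reactions, a single barrier moves by a median of 4.4 kcal/mol, the gap of a pair by a median of 0.5 kcal/mol, signs left aside; eight of ten gaps stay within 1.1 kcal/mol; where the gap is called at B3LYP-D3(BJ)/def2-SVP, in 128 pairs, the order holds at ωB97M-V/def2-TZVP in 114, turns in 1 and is too close to call in 13; this pair is one of those counted. If a further pair of this class is in question, carry the gap over from B3LYP-D3(BJ)/def2-SVP to ωB97M-V/def2-TZVP unchanged and allow 1.1 kcal/mol, which covers eight cases of ten; a single barrier is another matter: its median move, 4.4 kcal/mol, is at least twice the gap's, 0.5 kcal/mol; how true either level is lies outside these numbers. The gap of this pair moves by 1.4 kcal/mol, which lies beyond the 1.1 kcal/mol that covers eight cases of ten; the order of the two is too close to call at B3LYP-D3(BJ)/def2-SVP and called at ωB97M-V/def2-TZVP, with the 4-methylphenyl member the lower.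

How often such an estimate holds was counted on some computed cases of the class; for further cases it may hold less often.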